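`c1ccc(-[n:8]2[n:4][n:3][c:7](-c3ncco3)[n:9]2)cc1`

A: Look at the groups first. A phenyl ring sits on N8 and an oxazole ring sits on C7. The central ring is five-membered, with four nitrogens and one carbon. The reaction as drawn is `c1ccc(-[n:8]2[n:4][n:3][c:7](-c3ncco3)[n:9]2)cc1>>c1ccc([N-:8][N+:9]#[C:7]c2ncco2)cc1.[N:4]#[N:3]`.

B: Which bonds have to go?

A: C7-N3 and N8-N4 break, and N3 and N4 leave as dinitrogen. The step drawn here, read from left to right, is a loss of dinitrogen from a 2,5-disubstituted tetrazole to a nitrile imine.

B: What would one expect from the structures alone?

A: The forecaster reasoned that opening the ring would cost two ring bonds and its delocalization energy. It thought the new nitrogen-nitrogen triple bond would recover much of that cost. It expected a net cost in electronic energy all the same.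

B: And the climb to the saddle point?

A: The phenyl and oxazole groups should spread out the emerging dipole and ease the climb. The forecaster judged that breaking two ring bonds would still make this a hard step.

B: Then let us have the calculation, and say what is being counted.

A: What follows is electronic energy at ωB97M-V/def2-TZVP on geometries from B3LYP-D3(BJ)/def2-SVP in the gas phase wherever nothing else is named, with each barrier counted from the reactant at its lowest located minimum. The calculation finds a 48.0 kcal/mol barrier in electronic energy above the reactant at its lowest located minimum at ωB97M-V/def2-TZVP//B3LYP-D3(BJ)/def2-SVP in the gas phase. The blind forecast of 38.0 kcal/mol for the barrier in electronic energy above the reactant at its lowest located minimum at ωB97M-V/def2-TZVP//B3LYP-D3(BJ)/def2-SVP in the gas phase came out 10.0 kcal/mol too low.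

B: That is the bare electronic energy. How does the picture read as we add the other terms, one kind at a time?

A: Zero-point energy enters first, with a 44.2 kcal/mol barrier in electronic energy with zero-point energy above the reactant at its lowest located minimum at ωB97M-V/def2-TZVP//B3LYP-D3(BJ)/def2-SVP in the gas phase. Enthalpy comes next, with a 45.0 kcal/mol barrier in enthalpy above the reactant at its lowest located minimum at ωB97M-V/def2-TZVP//B3LYP-D3(BJ)/def2-SVP in the gas phase. The harmonic treatment of free energy then offers a 43.0 kcal/mol barrier in free energy (harmonic, 1 atm) above the reactant at its lowest located minimum at ωB97M-V/def2-TZVP//B3LYP-D3(BJ)/def2-SVP in the gas phase. Treating the low modes separately gives a 43.4 kcal/mol barrier in free energy (low modes after Grimme, 1 atm) above the reactant at its lowest located minimum at ωB97M-V/def2-TZVP//B3LYP-D3(BJ)/def2-SVP in the gas phase.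

B: Those are all at one atmosphere. What does the standard state change?

A: The standard state names the reference concentration to which a free energy refers, and for dissolved species that is a fixed molar concentration. On that footing the calculation reports a 43.0 kcal/mol barrier in free energy (harmonic, 1 M) above the reactant at its lowest located minimum at ωB97M-V/def2-TZVP//B3LYP-D3(BJ)/def2-SVP in the gas phase. With the low modes treated as before, it reports a 43.4 kcal/mol barrier in free energy (low modes after Grimme, 1 M) above the reactant at its lowest located minimum at ωB97M-V/def2-TZVP//B3LYP-D3(BJ)/def2-SVP in the gas phase.

B: From where else could the count start?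

A: The minimum at the reactant end of the path is a starting point of its own. Counted from there, the path has a 48.0 kcal/mol barrier in electronic energy above the minimum at the reactant end of the path at ωB97M-V/def2-TZVP//B3LYP-D3(BJ)/def2-SVP in the gas phase.

B: Where does the step lead?

A: The path ends with a 22.3 kcal/mol reaction energy in electronic energy between the minima at the two ends of the path at ωB97M-V/def2-TZVP//B3LYP-D3(BJ)/def2-SVP in the gas phase. The smaller basis gives an 18.2 kcal/mol reaction energy in electronic energy between the minima at the two ends of the path at B3LYP-D3(BJ)/def2-SVP in the gas phase. The separated products show a 24.1 kcal/mol reaction energy in electronic energy between the separate, relaxed molecules of the two sides at ωB97M-V/def2-TZVP//B3LYP-D3(BJ)/def2-SVP in the gas phase. For the overall balance, the blind forecast of 20.0 kcal/mol for the reaction energy in electronic energy between the separate, relaxed molecules of the two sides at ωB97M-V/def2-TZVP//B3LYP-D3(BJ)/def2-SVP in the gas phase came out 4.1 kcal/mol too low.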